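Which bonds have to be made and broken in `C=CC[N+:3](=[CH2:4])[O-:2].Cl[C:8]#[CH:5]>>C=CC[N:3]1[CH2:4][CH:5]=[C:8](Cl)[O:2]1`? The step drawn here, read from left to right, is a 1,3-dipolar cycloaddition of a nitrone to an alkyne.

What are the two molecules on the left? The nitrone `C=CC[N+:3](=[CH2:4])[O-:2]` carries an allyl group on N3, which bears a formal positive charge, and O2 bears a formal negative charge. N3 is double-bonded to the methylene carbon C4. The alkyne `[CH:5]#[C:8]Cl` has chlorine on C8 and hydrogen on C5.

Which bonds are new? C4-C5 is a new bond, joining the methylene end of the nitrone to the alkyne carbon with the hydrogen. O2-C8 is the second new bond, joining the oxygen of the nitrone to the alkyne carbon with the chlorine.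

What is lost? No bond is drawn as breaking outright. C4-N3 drops to a single bond. The triple bond C5-C8 becomes a double bond.

What stands on the right? One molecule, `C=CC[N:3]1[CH2:4][CH:5]=[C:8](Cl)[O:2]1`, a neutral ring of five atoms: N3, C4, C5, C8 and O2.

Geometries, harmonic frequencies and energies are all computed at B3LYP-D3(BJ)/def2-SVP in the gas phase; throughout this class two molecules become one; the two reaction energies told here are taken between the separate, relaxed molecules of the two sides, as the product side's energy less the reactant side's; each species counts as an ideal gas at 1 atm, 298.15 K. The electronic reaction energy of this step, -55.7 kcal/mol, becomes -40.2 kcal/mol in free energy: the correction amounts to +15.5 kcal/mol. By itself the entropy term is +12.9 kcal/mol: of two molecules' translation and rotation only one molecule's is left in the product; beside the entropy term stands +2.6 kcal/mol of zero-point energy and thermal enthalpy. Over 22,021 computed steps of every class in which two molecules become one (up to 28 non-hydrogen atoms), the corrections centre on a median of +18.1 kcal/mol, with four in five between +16.1 kcal/mol and +19.7 kcal/mol; without a class to go by, the estimate is the electronic reaction energy plus 18.1 kcal/mol, give or take 2.0 kcal/mol. That margin comes from the classes counted, most of them cycloadditions, and does not hold for every class: many steps that join two molecules add only about 15 kcal/mol. Set apart as this class, 422 counted steps show a median correction of +16.9 kcal/mol, with +15.4 kcal/mol to +18.3 kcal/mol for four in five; this step lies inside that range. The reaction energy in free energy of a further step of this class is estimated by its electronic reaction energy plus 16.9 kcal/mol, the margin being 1.5 kcal/mol, that range's farthest reach from its median; what the margin covers is the correction's spread, not the error of a reaction energy. On this step, by the count of molecules alone, -55.7 kcal/mol plus 18.1 kcal/mol gives -37.6 kcal/mol, 2.6 kcal/mol from the computed -40.2 kcal/mol: outside the count's margin of 2.0 kcal/mol. Worked with the class's median, -55.7 kcal/mol plus 16.9 kcal/mol comes to -38.8 kcal/mol, 1.4 kcal/mol from the computed -40.2 kcal/mol, inside the class's margin of 1.5 kcal/mol; here the class's rule comes nearer.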